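`C[SiH:7](C)[C:9](c1ccccn1)=[O:1]`

Reactant end of the path, the acylsilane as drawn. Si7 carries two methyl groups and one hydrogen, and its fourth bond goes to the carbonyl carbon C9. C9 has a double bond to O1 and a single bond to a six-membered ring with one nitrogen, attached at the ring carbon next to that nitrogen. O1 is bonded to C9 alone here. Writing the whole step down, so I can read the change straight off it: `C[SiH:7](C)[C:9](c1ccccn1)=[O:1]>>C[SiH:7](C)[O:1][C:9]c1ccccn1`.

The step drawn here, read from left to right, is a 1,2-shift of silicon from carbon to oxygen in an acylsilane.

Compare the two sides atom by atom. On the right, Si7 still has both methyl groups and its hydrogen, but its fourth bond now goes to O1. So Si7-O1 forms and Si7-C9 breaks. C9-O1 drops to a single bond. O1 now has two bonds, one to Si7 and one to C9. C9 is left with only two bonds, one to O1 and one to the ring. The ring is drawn the same on both sides, and none of its bonds are part of the change.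

For the numbers from here on, the level is B3LYP-D3(BJ)/def2-SVP in the gas phase and the energies are given in electronic energy, unless something else is named; a barrier is counted from the minimum at the reactant end of the path. Also, the bond orders are of Wiberg's kind, in the IAO basis.

To watch: the two contacts of Si7, with O1 and with C9. At 3% of the stretch of the path in which the bonds change the electronic energy at B3LYP-D3(BJ)/def2-SVP in the gas phase is 33.9 kcal/mol above the minimum at the reactant end of the path, with Si7-O1 at 2.19 Å (bond order 0.12), Si7-C9 at 1.94 Å (0.79).

The three atoms to keep in view from here are Si7, O1 and C9. Where does the transition state lie? The transition state lies at 38% of the stretch of the path in which the bonds change.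

How high does it stand? For the climb the calculation has a barrier in electronic energy above the minimum at the reactant end of the path at B3LYP-D3(BJ)/def2-SVP in the gas phase that comes to 42.6 kcal/mol. Beside it stands a barrier in electronic energy above the minimum at the reactant end of the path at ωB97M-V/def2-TZVP//B3LYP-D3(BJ)/def2-SVP in the gas phase that comes to 34.9 kcal/mol.

How far have the two bonds at Si7 moved by that point, in bond order? The two forming and breaking bonds have made 55% of their change in bond order at the transition state, on average: by that measure (under 40% early, over 60% late) it is central; where it lies on the way, in per cent of the stretch, is another measure.

The path runs in two stages through a single transition state, with no minimum between them.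

Now the distances from Si7 to O1 and to C9 once more. At 97% of the stretch of the path in which the bonds change the electronic energy at B3LYP-D3(BJ)/def2-SVP in the gas phase is 38.8 kcal/mol above the minimum at the reactant end of the path, with Si7-O1 at 1.76 Å (bond order 0.62), Si7-C9 at 2.45 Å (0.11). The whole step carries a 37.9 kcal/mol reaction energy in electronic energy between the minima at the two ends of the path at B3LYP-D3(BJ)/def2-SVP in the gas phase. For steps of this kind the more reliable ωB97M-V/def2-TZVP puts the reaction energy about 7 kcal/mol lower than B3LYP-D3(BJ)/def2-SVP does, which would make it about +31 kcal/mol for this step.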